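`c1ccc(/[CH:3]=[CH:1]\[CH2:5][O:9][C:2]#[N:7])nc1`

Both reactants carry the same chain: a cyano group on the oxygen O9, O9 on the methylene carbon C5, then C1, and a double bond from C1 to C3. The 2-pyridyl member, `c1ccc(/[CH:3]=[CH:1]\[CH2:5][O:9][C:2]#[N:7])nc1`, has its ring on C3. The isopropoxy member, `CC(C)O/[CH:3]=[CH:1]\[CH2:5][O:9][C:2]#[N:7]`, has an isopropoxy group in that place, bound to C3 through its own oxygen. Nothing else differs.

What has to change? The reaction, drawn for the 2-pyridyl member, is `c1ccc(/[CH:3]=[CH:1]\[CH2:5][O:9][C:2]#[N:7])nc1>>c1ccc([C@@H:3]([N:7]=[C:2]=[O:9])[CH:1]=[CH2:5])nc1`. N7-C3 forms and O9-C5 breaks. C1-C3 drops to a single bond, C2-N7 drops to a double bond, and C5-C1 and C2-O9 each rise to a double bond. The reacting atoms form a ring of six atoms at the transition state. The varied group sits on C3, an atom that gains a bond.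

What might that group do to the barrier? The forecaster reasoned that the bond to C5 would loosen ahead of the new bond to C3. It reasoned that positive character would then gather at the ends of the allyl fragment. The forecaster thought that a group on C3 able to feed electrons into that centre should lower the barrier. The oxygen lone pair of the isopropoxy group was expected to do this strongly. The forecaster argued that the 2-pyridyl ring would help by conjugation but more weakly because its nitrogen would pull density away. The forecaster expected the isopropoxy member to have the lower barrier and it guessed a figure for the gap.

The setting, unless another is named: electronic energy, ωB97M-V/def2-TZVP//B3LYP-D3(BJ)/def2-SVP, the gas phase, with a barrier measured from the reactant at its lowest located minimum. The blind forecast that the isopropoxy member would have the lower barrier holds: the barrier in electronic energy above the reactant at its lowest located minimum at ωB97M-V/def2-TZVP//B3LYP-D3(BJ)/def2-SVP in the gas phase for the isopropoxy member, 13.1 kcal/mol, is lower than that for the 2-pyridyl member, 20.8 kcal/mol.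

How wide is the gap? Across the pair, the barrier in electronic energy above the reactant at its lowest located minimum at ωB97M-V/def2-TZVP//B3LYP-D3(BJ)/def2-SVP in the gas phase of the 2-pyridyl member lies 7.7 kcal/mol above that of the isopropoxy member. The blind forecast of 3.0 kcal/mol for the gap by which the isopropoxy member would lie below the other, both barriers taken in electronic energy above the reactant at its lowest located minimum at ωB97M-V/def2-TZVP//B3LYP-D3(BJ)/def2-SVP in the gas phase, came out 4.7 kcal/mol too small. Beside these, the barrier in electronic energy above the reactant at its lowest located minimum at B3LYP-D3(BJ)/def2-SVP in the gas phase for the isopropoxy member, 9.3 kcal/mol, is lower than that for the 2-pyridyl member, 15.5 kcal/mol.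

How far has the new bond come at the transition state? The bond orders are of Wiberg's kind, in the IAO basis and the charges are IAO charges, at B3LYP-D3(BJ)/def2-SVP. The share of its change in bond order that N7-C3 has made at the transition state of the 2-pyridyl member, 15%, is larger than that at the transition state of the isopropoxy member, 9%. At the transition state of the 2-pyridyl member, O9-C5 is further along than N7-C3, and at the transition state of the isopropoxy member, N7-C3 is less advanced than O9-C5.

And the bond that breaks? The two members are about the same in the share of its change in bond order that O9-C5 has made and the charge on C5, all at the transition state. On the position of the saddle point along the path, the transition state is early in both members.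

Where does each step end? The reaction energy in electronic energy between the reactant and the product, each at its lowest located minimum at ωB97M-V/def2-TZVP//B3LYP-D3(BJ)/def2-SVP in the gas phase for the isopropoxy member, -23.0 kcal/mol, is higher than that for the 2-pyridyl member, -24.7 kcal/mol.

Where does charge sit on the reacting atoms? At the carbon that bears the varied group, the charge on C3 at the transition state of the isopropoxy member, 0.19 e, is more positive than that at the transition state of the 2-pyridyl member, -0.02 e. On the oxygen, the charge on O9 at the transition state of the 2-pyridyl member, -0.38 e, is more positive than that at the transition state of the isopropoxy member, -0.41 e. On the nitrogen, the charge on N7 at the transition state of the 2-pyridyl member, -0.42 e, is more positive than that at the transition state of the isopropoxy member, -0.46 e.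

Does the charge on N7 go along with the barrier here?

In this pair the lower barrier in electronic energy above the reactant at its lowest located minimum at ωB97M-V/def2-TZVP//B3LYP-D3(BJ)/def2-SVP in the gas phase goes with the more negative charge on N7 at the transition state.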